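`C1CC(/[CH:6]=[CH:1]/[CH2:5][B:8]2OCCO2)C1>>C1CC([C@H:6]([CH:1]=[CH2:5])[B:8]2OCCO2)C1`

`Brc1ccc(/[CH:6]=[CH:1]/[CH2:5][B:8]2OCCO2)cc1>>Brc1ccc([C@H:6]([CH:1]=[CH2:5])[B:8]2OCCO2)cc1`

The two reactions shown share their class: either one, taken from left to right as drawn, is a 1,3-borotropic shift of an allylboron compound.

Both members share one boron unit: a five-membered ring of boron, two oxygens and two carbons. Both also share the three-carbon chain of C5, C1 and C6, with B8 as the boron of that ring. On the left-hand side of each reaction, B8 is bonded to C5, a methylene carbon, and a double bond joins C1 and C6. On the right-hand side, B8 is bonded to C6, and C5 is a terminal methylene carbon with a double bond to C1. The bond B8-C6 is new on the right-hand side, and B8-C5 is gone. C5-C1 rises to a double bond and C1-C6 drops to a single bond. On the right-hand side, C6 is drawn as a stereocentre, carrying B8, C1, a hydrogen and the varied group.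

One group differs between the two reactions, and it is bonded to C6. The cyclobutyl member carries a saturated ring of four carbons, joined through one ring carbon. The 4-bromophenyl member carries a benzene ring, joined through one ring carbon, with bromine para to that join. In both members the group stands directly on an atom whose bonds change. On the left-hand side that atom is a double-bond carbon with C1 between it and C5; on the right-hand side it is the carbon that holds B8.

Reaction energies are ranked with their signs, the more negative being the lower, and not ranked at 1.0 kcal/mol or less apart; structures are not part of the comparison: reactants and products are those of B3LYP-D3(BJ)/def2-SVP, and so are the harmonic frequencies; both reaction energies are defined alike: the difference between the reactant and the product, each at its lowest located minimum, with the left-hand side subtracted; what is compared throughout is the reaction energy at B3LYP-D3(BJ)/def2-SVP in the gas phase; a molecule's zero-point-corrected energy takes in, beside the electronic energy, the energy that its harmonic vibrations keep at absolute zero.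

In electronic energy, 2.4 kcal/mol is computed as the reaction energy of the cyclobutyl member, 6.1 kcal/mol as that of the 4-bromophenyl member; the two differ by 3.7 kcal/mol, with the cyclobutyl member the lower.

In the zero-point-corrected energy the reaction energy of the cyclobutyl member is 2.4 kcal/mol and that of the 4-bromophenyl member 6.0 kcal/mol: a difference of 3.6 kcal/mol, and the cyclobutyl member lies lower.

Subtracting the cyclobutyl member's reaction energy from the 4-bromophenyl member's gives the energy of a formal exchange: the 4-bromophenyl member's reaction forwards, the cyclobutyl member's backwards.

The cyclobutyl member's reaction energy shifts by 0.0 kcal/mol between electronic energy and the zero-point-corrected energy; the 4-bromophenyl member's shifts by -0.1 kcal/mol; the difference between the two changes by 0.1 kcal/mol, from +3.7 kcal/mol to +3.6 kcal/mol.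

For 128 counted pairs from 93 reactions of the class, by size, reaction energies shift by 0.2 kcal/mol in the median and differences change by 0.4 kcal/mol; eight in ten differences change by no more than 0.5 kcal/mol; a lower member can be named in electronic energy in 103 pairs: in the zero-point-corrected energy the same member is lower in 102, the other in none, and the call is too close in 1; this pair is one of the pairs counted for the class.

Looking ahead to the next pair of this class, the difference in electronic energy is kept as the estimate in the zero-point-corrected energy, with 0.5 kcal/mol either way covering eight cases out of ten; of the 103 ranked pairs the ranking survives in 102; in this class one reaction energy alone shifts no more than a difference changes: 0.2 kcal/mol against 0.4 kcal/mol in the median; whether the harmonic treatment is right in itself, these counts do not say.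

The rule, applied to this pair, misses by 0.1 kcal/mol, within the 0.5 kcal/mol allowed; in electronic energy as in the zero-point-corrected energy, the lower reaction energy belongs to the cyclobutyl member.

How often such an estimate holds was counted on some computed cases of the class; for further cases it may hold less often.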